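On seeing `c1coc(-c2cc[n:2][c:4]([N:7]=[N+:1]=[N-:3])c2)n1>>c1coc(-c2cc[n:2]3[n:3][n:1][n:7][c:4]3c2)n1`, the forecaster thought of a ring nitrogen reaching for the far end of its own azide chain.

As drawn, from left to right, this step is an azide-tetrazole ring closure.

Read the drawing with me before you reach for any number. You have a pyridine ring with an oxazole ring on one of its carbons. Its C4 carries the azide chain, right beside the ring nitrogen N2. The chain runs from C4 through N7 and N1 to its end atom N3. In the product, a five-membered ring of four nitrogens and one carbon is fused to the six-membered ring. One new bond is drawn, N2-N3, and you will see none drawn breaking.

So what would somebody say who has only these structures to go on? The forecaster pictured the lone pair on N2 attacking N3 and the azide bending out of its near-linear shape. It reasoned that N2 should be a weak nucleophile. The forecaster thought that C4 would have to shift to a ring-fused bonding pattern. The forecaster argued that the oxazole ring should draw electron density from the pyridine ring and should raise the barrier by a small amount. The forecaster assumed that the chain would have to rotate toward N2 from a lowest minimum pointing away. That rotation should add a conformational cost to the barrier. The forecaster inferred a value for the barrier from all of this.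

And the geometry? The forecaster expected the forming bond N2-N3 to be long at the transition state. It reasoned that much of the work would go into bending the azide and reorganising the pi system. It concluded that the transition state should stand central between the open and closed forms.

Now turn to the calculation. The saddle point it locates has a single imaginary frequency of 273i cm-1.

Where does the new bond stand along the path? Set N2-N3 at 1.35 Å at the product end of the path beside N2-N3 at 1.99 Å at the transition state. The forecast of 2.05 Å for N2-N3 came out 0.06 Å too long, which counts as a hit.

How far have the bonds come? You need a definition for that question: by bond order is meant the Wiberg bond order in the IAO basis, by charge the IAO charge, at B3LYP-D3(BJ)/def2-SVP. The optimised structure has an N2-N3 bond order of 0.44 at the transition state, a C4-N7 bond order of 1.18 and an N1-N3 bond order of 2.10. N2-N3 has covered 36% of the way to its product bond order. The blind forecast that the transition state would be central does not hold: the transition state is early. Along the path the bonds change in one stage.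

What do the two ends of the new bond carry? You find N2 with a charge of -0.31 e at the reactant end of the path beside N2 with a charge of -0.19 e at the transition state. At the other end stands N3 with a charge of -0.13 e at the reactant end of the path beside N3 with a charge of -0.07 e at the transition state.

Now the energies: unless something else is named, an energy here is an electronic energy with zero-point energy at ωB97M-V/def2-TZVP on geometries from B3LYP-D3(BJ)/def2-SVP in the gas phase, and a barrier is counted from the reactant at its lowest located minimum. Is the closure downhill overall? Between the two sides the calculation places a reaction energy of -3.7 kcal/mol in electronic energy with zero-point energy between the separate, relaxed molecules of the two sides at ωB97M-V/def2-TZVP//B3LYP-D3(BJ)/def2-SVP in the gas phase.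

Does the surrounding medium move the barrier? Take one medium with two continuum models. With the first, going from the gas phase to a conductor-like polarizable continuum model of toluene at B3LYP-D3(BJ)/def2-SVP, in electronic energy, moves the barrier, counted from the reactant at its lowest located minimum, by 0.6 kcal/mol, which counts as about the same. With the second, going from the gas phase to the SMD (solvation model based on density) continuum model of toluene at B3LYP-D3(BJ)/def2-SVP, in electronic energy, lowers the barrier, counted from the reactant at its lowest located minimum, by 1.3 kcal/mol. Turn to the other medium, where going from the gas phase to a conductor-like polarizable continuum model of acetonitrile at B3LYP-D3(BJ)/def2-SVP, in electronic energy, lowers the barrier, counted from the reactant at its lowest located minimum, by 1.2 kcal/mol. And with its second model, going from the gas phase to the SMD (solvation model based on density) continuum model of acetonitrile at B3LYP-D3(BJ)/def2-SVP, in electronic energy, lowers the barrier, counted from the reactant at its lowest located minimum, by 1.9 kcal/mol.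

Finally, how high is the barrier across the functionals? The barrier in electronic energy with zero-point energy above the reactant at its lowest located minimum in the gas phase, always with the saddle point and the minima on both sides as optimised at B3LYP-D3(BJ)/def2-SVP, comes to 20.0 kcal/mol at B3LYP-D3(BJ)/def2-SVP, 23.0 kcal/mol at M06-2X/def2-TZVP, 20.2 kcal/mol at PBE0-D3(BJ)/def2-SVP, 19.4 kcal/mol at PBE0-D3(BJ)/def2-TZVP and 19.6 kcal/mol at ωB97M-V/def2-TZVP. The blind forecast of 23.0 kcal/mol for the barrier in electronic energy with zero-point energy above the reactant at its lowest located minimum at ωB97M-V/def2-TZVP//B3LYP-D3(BJ)/def2-SVP in the gas phase came out 3.4 kcal/mol too high.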